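`O=C[C@H:9]1[CH2:4][C:3](=O)[O:6]1>>O=C[CH:9]=[CH2:4].O=[C:3]=[O:6]`

`CCC[C@H:9]1[CH2:4][C:3](=O)[O:6]1>>CCC[CH:9]=[CH2:4].O=[C:3]=[O:6]`

As drawn, from left to right, either reaction is a loss of carbon dioxide from a beta-lactone ([2+2] cycloreversion to an alkene).

The formyl member and the propyl member share one core: a beta-lactone, a four-membered ring of three carbons and one oxygen. In both, C3 is the ring carbonyl carbon, bonded to the ring oxygen O6 and to the methylene carbon C4, while C9 closes the ring between C4 and O6. Two ring bonds break, C4-C3 and C9-O6, and no bond forms between atoms that were apart. C4-C9 rises to a double bond, and O6-C3 rises to a double bond. The one change is the group on C9: a formyl group in the formyl member, a propyl group in the propyl member. That group sits directly on a reacting atom, the one that loses its bond to O6. Each reaction gives carbon dioxide, built from C3, O6 and the carbonyl oxygen, plus an alkene that keeps the group on C9.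

At 1.0 kcal/mol or less a gap counts as too close to call; electronic energy and the gas phase apply to every barrier here; the energies at both levels rest on the geometries optimised at B3LYP-D3(BJ)/def2-SVP; a barrier means, for both members, the height above the reactant at its lowest located minimum.

The formyl member's barrier stands at 38.9 kcal/mol and the propyl member's at 36.0 kcal/mol at B3LYP-D3(BJ)/def2-SVP: the propyl member has the lower barrier, by 2.9 kcal/mol.

At ωB97M-V/def2-TZVP the barrier is 45.0 kcal/mol for the formyl member and 40.5 kcal/mol for the propyl member; the propyl member's is the lower by 4.5 kcal/mol.

Going from B3LYP-D3(BJ)/def2-SVP to ωB97M-V/def2-TZVP, the barrier of the formyl member moves by +6.1 kcal/mol, that of the propyl member by +4.5 kcal/mol; taken as the propyl member's barrier less the formyl member's, the gap is -2.9 kcal/mol at B3LYP-D3(BJ)/def2-SVP and -4.5 kcal/mol at ωB97M-V/def2-TZVP, a move of 1.6 kcal/mol.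

Across 196 counted pairs of 106 reactions in this class, the sizes of the moves have these medians: 6.1 kcal/mol for a barrier, 0.8 kcal/mol for a gap; for eight of ten gaps the move is 2.0 kcal/mol or less; among the 151 pairs with a called gap at B3LYP-D3(BJ)/def2-SVP the order is the same at ωB97M-V/def2-TZVP for 119, the other way round for 4 and too close to call for 28; the count takes in this pair too.

As for a further pair of this class, the estimate of the gap at ωB97M-V/def2-TZVP is the gap at B3LYP-D3(BJ)/def2-SVP, to within 2.0 kcal/mol in eight cases of ten; against a gap's 0.8 kcal/mol, a barrier's own median move is 6.1 kcal/mol: twice as much or more; the 2.0 kcal/mol comes from the spread of the gaps' moves and says nothing of the error of either level.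

The gap of this pair moves by 1.6 kcal/mol, which lies within the 2.0 kcal/mol that covers eight cases of ten; and the order stands: the lower barrier is the propyl member's at B3LYP-D3(BJ)/def2-SVP and at ωB97M-V/def2-TZVP.

How often such an estimate holds was counted on some computed cases of the class; for further cases it may hold less often.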